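The forecaster's first thought, looking at the two drawings we have on the board, is that everything would happen in one tight exchange between four atoms. Let us set the scene so that we all use the same names: partner A is `N[CH2:1]O`, which bears C1 and H1, and partner B is `C[C:5](=O)[OH:9]`, which bears C5 and O9. The labelled drawing is `N[CH2:1]O.C[C:5](=O)[OH:9]>>C[C:5](=O)[C@@H:1](N)O.[OH2:9]`. Reading it off, C1-C5 forms and H1-O9 forms, while C1-H1 breaks and C5-O9 breaks, and the products are `CC(=O)[C@@H](N)O` and `O`. The reacting atoms make up a ring of four atoms at the saddle point.

Now the reasoning toward a barrier. The forecaster reasoned that a four-membered arrangement of this kind would be electronically poor, since the hydrogen would have to cross a short edge while the two carbons approach. It reasoned that no polarised pairing of nucleophile and electrophile would bring the cost down. The forecaster judged C5 to be a poor electrophile because of donation from its hydroxyl oxygen, and it thought that the hydroxyl group would leave badly unless protonated. The amino and hydroxyl groups on C1 were expected to steady positive character there once H1 departs, which the forecaster thought would help somewhat. From all this it expected a very high barrier.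

On geometry, the forecaster pictured the migrating hydrogen roughly midway between the carbon it leaves and the oxygen it joins. The bond from C1 to H1 should then be stretched, and the new bond from H1 to O9 was expected to be still long. As to where the saddle point lies, the forecaster assumed a reaction roughly thermoneutral to somewhat uphill, since a strong oxygen-hydrogen bond and a carbon-carbon bond would replace a carbon-hydrogen and a carbon-oxygen bond. On that balance it expected a transition state that would be central in terms of bond order.

We turn to the optimised structures, and we take the hydrogen's two bonds one by one. We start from C1-H1 measuring 1.11 Å at the reactant end of the path. At the saddle point the calculation finds C1-H1 measuring 1.42 Å at the transition state. On this stretch of the old bond: the forecast of 1.40 Å for C1-H1 is 0.02 Å shorter than the calculated value and counts as a hit. The other side of the hydrogen is the contact with the acid's oxygen, and there the computed geometry has H1-O9 measuring 1.25 Å. The forecast of 1.25 Å for H1-O9 is exactly the calculated value and counts as a hit. For the heavy atoms of the ring, the same structure shows C1-C5 measuring 2.06 Å and C5-O9 measuring 1.72 Å.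

How far has each bond come? A word on terms before we answer: by bond order is meant the Wiberg bond order in the IAO basis, by charge the IAO charge, at B3LYP-D3(BJ)/def2-SVP. For the two forming bonds, C1-C5 has made 42% of its change in bond order at the transition state, and H1-O9 has made 45% of its change in bond order. For the two breaking bonds, C1-H1 has made 67% of its change in bond order, and C5-O9 has made 56% of its change in bond order. Over the whole ring, the four forming and breaking bonds have made 52% of their change in bond order on average. We also note a synchronicity of 0.89 at the transition state, and the path has a single stage. Regarding the position of the saddle point along the path, the blind forecast that the transition state would be central holds: the transition state is central.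

What remains on the board is the height of the climb. Our convention for energies is this: unless something else is named, an energy here is an electronic energy at ωB97M-V/def2-TZVP on geometries from B3LYP-D3(BJ)/def2-SVP in the gas phase, and a barrier is counted from the complex of the two partners. Between the two ends, the calculation yields a reaction energy in electronic energy between the minima at the two ends of the path at ωB97M-V/def2-TZVP//B3LYP-D3(BJ)/def2-SVP in the gas phase that comes to 12.2 kcal/mol. For the climb itself we obtain an 86.0 kcal/mol barrier in electronic energy above the complex of the two partners at ωB97M-V/def2-TZVP//B3LYP-D3(BJ)/def2-SVP in the gas phase. As for that height, the blind forecast of 68.0 kcal/mol for the barrier in electronic energy above the complex of the two partners at ωB97M-V/def2-TZVP//B3LYP-D3(BJ)/def2-SVP in the gas phase lies 18.0 kcal/mol under the calculated value.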